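`CC(C)[C:4](=[O:9])[CH:7]=[C:3]=[O:6].C[C:5]#[CH:1]>>CC(C)[c:4]1[o:9][cH:1][c:5](C)[c:3](=[O:6])[cH:7]1`

`c1cc([C:4]([CH:7]=[C:3]=[O:6])=[O:9])ccn1.C[C:5]#[CH:1]>>C[c:5]1[c:3](=[O:6])[cH:7][c:4](-c2ccncc2)[o:9][cH:1]1`

The two reactions drawn here belong to one class: read from left to right, each is a [4+2] cycloaddition of an alpha-oxoketene with an alkyne to a 4H-pyran-4-one.

The alkyne is the same in both the isopropyl member and the 4-pyridyl member: propyne, whose triple bond C1-C5 carries a hydrogen on C1 and a methyl group on C5. The alpha-oxoketene also has one skeleton in both members: a ketone carbon C4 with its oxygen O9, joined through the hydrogen-bearing carbon C7 to the ketene carbon C3, which carries O6. Two bonds form, O9-C1 and C3-C5, and no bond breaks. In the drawn structures, C4-C7 rises to a double bond, O9-C4 drops to a single bond, C7-C3 drops to a single bond, and the triple bond C1-C5 becomes a double bond. O6 remains on C3 as a ketone oxygen. The one group that is changed stands on C4: isopropyl, attached through its central carbon, in the isopropyl member, and a pyridine ring, attached at the carbon opposite its nitrogen, in the 4-pyridyl member. C4 forms no new bond; it lies next to O9, which does. Each product holds a six-membered ring with one ring oxygen. The ring atoms in turn are O9, C1, C5, C3, C7 and C4, with the ketone on C3, the methyl group on C5 and the varied group on C4.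

Which barrier is the lower is said only for gaps over 1.0 kcal/mol; every barrier below is an electronic energy at B3LYP-D3(BJ)/def2-SVP; one set of geometries, from the gas phase, serves both media; for either member a barrier is the height above the separated molecules. The isopropyl member's barrier stands at 17.3 kcal/mol and the 4-pyridyl member's at 16.0 kcal/mol in the gas phase, a gap of 1.3 kcal/mol with the 4-pyridyl member as the lower. The barriers in a conductor-like polarizable continuum model of toluene are 19.1 kcal/mol for the isopropyl member and 17.7 kcal/mol for the 4-pyridyl member: the 4-pyridyl member has the lower barrier, by 1.4 kcal/mol. With the change of medium the isopropyl member's barrier moves by +1.8 kcal/mol and the 4-pyridyl member's by +1.7 kcal/mol; the 4-pyridyl member's barrier less the isopropyl member's makes a gap of -1.3 kcal/mol before the change and of -1.4 kcal/mol after, a move of 0.1 kcal/mol. Across 299 counted pairs of 216 reactions in this class, the sizes of the moves have these medians: 1.4 kcal/mol for a barrier, 0.2 kcal/mol for a gap; for eight of ten gaps the move is 0.4 kcal/mol or less; of the 196 pairs whose gap is called in the gas phase, the order in the conductor-like model of toluene is the same in 181, the reverse in none and too close to call in 15; the count takes in this pair too. When a further pair of the class is taken up, what the gap is in the gas phase serves as the estimate in the conductor-like model of toluene, and eight of ten stay within 0.4 kcal/mol of that; a single barrier is another matter: its median move, 1.4 kcal/mol, is at least twice the gap's, 0.2 kcal/mol; these numbers are on the change of medium alone, not on how true the continuum model is. Worked on this pair: a move of 0.1 kcal/mol, within the allowance of 0.4 kcal/mol; the order of the two holds, with the 4-pyridyl member the lower in the gas phase as in the conductor-like model of toluene.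

How often such an estimate holds was counted on some computed cases of the class; for further cases it may hold less often.

Outside that comparison, on the same geometries, the more reliable ωB97M-V/def2-TZVP gives gas-phase barriers of 25.3 kcal/mol for the isopropyl member and 24.2 kcal/mol for the 4-pyridyl member.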